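`[c:7]1([c:11]([s:1]c([n:4]1)-c1ccccc1C)-[c:9]1[cH:2]ccc[c:8]1[CH3:5])-[c:6]1nccc[cH:10]1`

We begin at the bond C11-C9, the axis of everything that follows, which ties a five-membered ring holding S1 and N4 to a six-membered carbon ring. On the board we draw `[c:7]1([c:11]([s:1]c([n:4]1)-c1ccccc1C)-[c:9]1[cH:2]ccc[c:8]1[CH3:5])-[c:6]1nccc[cH:10]1`. No bond forms or breaks: this is a rotation about the bond between two aromatic rings, through the plane. We walk around the axis and name its four neighbours, the atoms that must slide past one another. Around C11-C9, C8 bears a methyl group, C2 bears a hydrogen, C7 bears an aryl ring and S1 is bare. The aryl ring on C7 is a pyridine joined through C6, and a further methylphenyl ring hangs on the carbon between S1 and N4, far from our axis. Behind both energies and geometries stands OrbMol v2, a neural network potential. Before any numbers, we put our questions on the board. Which neighbour on one ring meets which neighbour on the other as the rings pass? How tightly do the atoms approach at the crossing, and does the angle at C9 give way? Does the pyridine ring sit still while this happens? What does the passage cost, and does the final form lie level with the starting form?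

We take the shape first. At the top of the barrier C7 faces C2 and S1 faces C8. At the top of the barrier the twist about C11-C9 comes to 2°; it is about 80° in the starting form and about 65° in the final form. The dihedral angle C7-C11-C9-C8 measures 177° at the top of the barrier. Now the contacts. At the top of the barrier, where C7 meets C2, C6···H2 is down to 2.23 Å. Where S1 passes C8, S1···H5 closes to 2.64 Å at the top of the barrier. Turning to the ring frame, we read one angle. The angle C11-C9-C2 is 119° in the starting form, 118° at the top of the barrier and 118° in the final form. Our question about the pyridine ring gets its answer too. A turn about C7-C6 comes with the motion.

Energies come last. The zero is the starting form, with gas-phase electronic energy, where nothing else is named. We write down a 10.5 kcal/mol barrier in electronic energy, and beside it 12.0 kcal/mol as the free energy of activation at 298 K (low modes treated after Grimme). The path was followed from one starting conformer. The end lies 2.9 kcal/mol above the start in electronic energy; in free energy at 298 K, end minus start is 3.1 kcal/mol. The potential was built to copy ωB97M-V with def2-TZVPD. The same profile gives us a barrier of 7.6 kcal/mol in electronic energy for the way back. Only this passage was computed, not the one that brings C7 past C8.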